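`Br[c:4]1[cH:1][cH:8]o[cH:6]1.CN(C)/[CH:2]=[CH:3]/C#N`

I start with the ring in which the bonds change. Six atoms make it up: C8, C1, C4 and C6 from the furan `Brc1ccoc1`, C2 and C3 from the alkene `CN(C)/C=C/C#N`. With labels the whole step reads `Br[c:4]1[cH:1][cH:8]o[cH:6]1.CN(C)/[CH:2]=[CH:3]/C#N>>CN(C)[C@H:2]1[C@H:8]2O[C@H:6]([C:4](Br)=[CH:1]2)[C@@H:3]1C#N`. I take the furan carbons one at a time. C8 and C6 are the two carbons next to the ring oxygen. C4 carries the bromine. C1 lies between C4 and C8. On the alkene, C2 carries the dimethylamino group and C3 carries the cyano group.

Now the bonds. C8-C2 forms. C6-C3 forms. Those are the two new bonds, and they close the ring of six reacting atoms. C8-C1 drops to a single bond. C4-C6 drops to a single bond. C2-C3 drops to a single bond. C1-C4 rises to a double bond. The product is `CN(C)[C@@H:2]1[C@@H:3](C#N)[C@@H:6]2O[C@H:8]1[CH:1]=[C:4]2Br`, a bicycle with the oxygen as a bridge between C8 and C6. The bromine stays on C4, now on the double bond. The approach is endo.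

That settles what happens. Open is the height. How high is the saddle point? And what do I mean by that number? From where do I count, in which kind of energy, with which method, in which medium? I fix a convention before I name anything: unless something else is named, an energy here is an electronic energy at ωB97M-V/def2-TZVP on geometries from B3LYP-D3(BJ)/def2-SVP in the gas phase, and a barrier is counted from the separated molecules.

With that fixed, the calculation gives a barrier of 30.7 kcal/mol in electronic energy above the separated molecules at ωB97M-V/def2-TZVP//B3LYP-D3(BJ)/def2-SVP in the gas phase.

Next question: what do other methods say for the very same structures? Side by side, keeping the structures of the saddle point and of the minima on both sides as B3LYP-D3(BJ)/def2-SVP gave them, the barrier in electronic energy above the separated molecules in the gas phase is 27.7 kcal/mol at B3LYP-D3(BJ)/def2-SVP, 31.8 kcal/mol at B3LYP-D3(BJ)/def2-TZVP, 31.9 kcal/mol at M06-2X/def2-TZVP, 27.5 kcal/mol at PBE0-D3(BJ)/def2-TZVP and 30.7 kcal/mol at ωB97M-V/def2-TZVP.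

I want each one against the method that made the geometries. I take the change of basis alone: set against B3LYP-D3(BJ)/def2-SVP, B3LYP-D3(BJ)/def2-TZVP//B3LYP-D3(BJ)/def2-SVP raises the barrier, counted from the separated molecules, by 4.1 kcal/mol, both in electronic energy in the gas phase. Then another functional: set against B3LYP-D3(BJ)/def2-SVP, M06-2X/def2-TZVP//B3LYP-D3(BJ)/def2-SVP raises the barrier, counted from the separated molecules, by 4.2 kcal/mol, both in electronic energy in the gas phase. Then a third: set against B3LYP-D3(BJ)/def2-SVP, PBE0-D3(BJ)/def2-TZVP//B3LYP-D3(BJ)/def2-SVP moves the barrier, counted from the separated molecules, by 0.2 kcal/mol, which counts as about the same, both in electronic energy in the gas phase.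

The medium remains. What does a solvent model do to this barrier? I begin with toluene: going from the gas phase to a conductor-like polarizable continuum model of toluene at B3LYP-D3(BJ)/def2-SVP, in electronic energy, raises the barrier, counted from the separated molecules, by 1.1 kcal/mol. The other toluene model comes next: going from the gas phase to the SMD (solvation model based on density) continuum model of toluene at B3LYP-D3(BJ)/def2-SVP, in electronic energy, raises the barrier, counted from the separated molecules, by 2.1 kcal/mol. Now acetonitrile: going from the gas phase to a conductor-like polarizable continuum model of acetonitrile at B3LYP-D3(BJ)/def2-SVP, in electronic energy, raises the barrier, counted from the separated molecules, by 2.1 kcal/mol. And the remaining model: going from the gas phase to the SMD (solvation model based on density) continuum model of acetonitrile at B3LYP-D3(BJ)/def2-SVP, in electronic energy, raises the barrier, counted from the separated molecules, by 2.3 kcal/mol.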